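Let us find the bonds to be made and broken, atom label by atom label, in this reaction: `CC(=O)[C:2]#[N+:5][N-:1]C.C[C:6]#[C:8]Br>>CC(=O)[c:2]1[n:5][n:1](C)[c:8](Br)[c:6]1C`. As drawn, from left to right, this step is a 1,3-dipolar cycloaddition of a nitrile imine to an alkyne.

Which bonds are new? There are two: C2-C6 forms, and N1-C8 forms. Does any bond break? None does.

Now look at the molecules themselves. On the left you have `C[N-:1][N+:5]#[C:2]C(C)=O`, and its reacting atoms make a chain that runs C2, N5, N1. C2 is joined to N5 by a triple bond, N5 carries a formal positive charge and N1 a formal negative charge. What else sits on this chain? At C2 you find an acetyl group, joined through its carbonyl carbon, and at N1 a methyl group. N5 bears no substituent; its two neighbours are C2 and N1.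

The partner is `C[C:6]#[C:8]Br`. Its reacting atoms are C6 and C8, joined by a triple bond. C6 carries a methyl group, and C8 carries a bromine atom.

What becomes of the bonds already there? C2-N5 and C6-C8 are triple as drawn on the left, and on the right each is a bond of the new ring. N5-N1 stays in place between its two nitrogens.

And the product, `CC(=O)[c:2]1[n:5][n:1](C)[c:8](Br)[c:6]1C`? It has a new ring of five atoms, and the formal charges are gone. C2 now bears the acetyl group and C6, its new neighbour, the methyl group, while C8 bears the bromine atom and N1, its new neighbour, the other methyl group.

Gas phase, electronic energies, barriers from the separated molecules; the geometries come from B3LYP-D3(BJ)/def2-SVP. This step's barrier is 13.1 kcal/mol at B3LYP/def2-SVP and 5.5 kcal/mol at B3LYP-D3(BJ)/def2-SVP: it moves by -7.6 kcal/mol. That move has a median of -5.8 kcal/mol in its class (103 steps computed alike) and runs from -7.5 kcal/mol to -4.8 kcal/mol in eight of ten: this step lies under the lower end of that span. For a next step of this class computed alike: add the class's median to the barrier at B3LYP/def2-SVP and allow for 1.7 kcal/mol: so near the sum came to the barrier at B3LYP-D3(BJ)/def2-SVP in eight of ten or more of these steps. Held against this step: the sum, 7.3 kcal/mol, lies 1.8 kcal/mol from the barrier at B3LYP-D3(BJ)/def2-SVP, 5.5 kcal/mol: outside the allowance.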